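`C[C:9]#[N+:7][CH2-:3].CCS[CH:4]=[CH2:6]`

A methyl group sits on C9 and an ethylsulfanyl group sits on C4 in the reaction as drawn: `C[C:9]#[N+:7][CH2-:3].CCS[CH:4]=[CH2:6]>>CCS[C@@H:4]1[CH2:3][N:7]=[C:9](C)[CH2:6]1`.

The step drawn here, read from left to right, is a 1,3-dipolar cycloaddition of a nitrile ylide to an alkene.

What is the nitrile ylide, atom by atom? In `[CH2-:3][N+:7]#[C:9]C` the reacting atoms form a chain of C9, N7 and C3. C9 bears the methyl group and no hydrogen, and a triple bond joins it to N7. N7 carries the formal positive charge and a single bond to C3. C3 is a methylene carbon with two hydrogens, and it carries the formal negative charge.

What is the alkene? In `[CH2:6]=[CH:4]SCC` a double bond joins C4 to C6. C4 bears one hydrogen and the sulfur atom, and the sulfur atom carries the ethyl group. C6 is a methylene end with two hydrogens.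

Which bonds change? Two bonds form, and each joins an end of the chain to an end of the alkene. C9-C6 forms between the carbon with the methyl group and the methylene end of the alkene. C3-C4 forms between the methylene carbon of the ylide and the carbon with the sulfur atom. C6-C4 drops to a single bond. Every atom of both molecules stands in the product.

What is new in the product, `CCS[C@@H:4]1[CH2:3][N:7]=[C:9](C)[CH2:6]1`? A five-membered ring is new, closed by the two new bonds. C3 stands in it between N7 and C4, and C6 stands between C4 and C9. The formal charges are gone: N7 is neutral and has a double bond to C9, which still bears its methyl group outside the ring. C4 bears one hydrogen and the ethylsulfanyl group, also outside the ring, and its configuration is drawn as one definite form.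

B3LYP-D3(BJ)/def2-SVP for energies, geometries and harmonic frequencies alike, ideal gases at 298.15 K and 1 atm each; in this class two molecules meet at the saddle point, and barriers count from the separated molecules.

From electronic to Gibbs free energy a barrier adds three changes: zero-point energy, thermal enthalpy, and entropy times minus the temperature.

2.1 kcal/mol in electronic energy, 15.2 kcal/mol in free energy: a correction of +13.1 kcal/mol.

By itself the entropy term is +12.4 kcal/mol: two molecules that moved freely are one unit at the saddle point, and that motion is now vibration.

Four in five of 104 counted reactions of the class show a correction from +12.6 kcal/mol to +13.8 kcal/mol, median +13.2 kcal/mol; here it lies inside that range.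

Adding 13.2 kcal/mol to the electronic barrier of each of these reactions gave the one in free energy to within 0.6 kcal/mol in at least four cases in five: the margin to keep.

2.1 kcal/mol plus 13.2 kcal/mol makes 15.3 kcal/mol; computed: 15.2 kcal/mol; the gap, 0.1 kcal/mol, lies inside the margin.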